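What actually happens, bond by bond, when these two molecules react?

Take the reaction as drawn, `Cl[C:8]#[N+:7][N-:5]c1ccccc1.CN(C)C(=O)[C:3]#[CH:4]>>CN(C)C(=O)[c:3]1[n:5](-c2ccccc2)[n:7][c:8](Cl)[cH:4]1`, and start with the bonds. Two have to be made: C8-C4 and N5-C3. As drawn, none has to break. C8-N7 and C4-C3 appear as triple bonds in the two starting molecules, and both stand in the ring of the product.

Now read the starting molecules atom by atom. In the left-hand molecule, C8 carries the chlorine and is joined to N7, which has a formal plus charge. N7 is joined to N5, which has a formal minus charge and carries the phenyl ring. In the right-hand molecule, C3 carries the dimethylamide group and C4 carries a hydrogen. Join C8 to C4 and N5 to C3, and a ring closes. The product ring has five atoms, in the order C3, N5, N7, C8, C4, and the drawing of the product has no formal charges. The chlorine stays on C8, the phenyl ring on N5 and the dimethylamide group on C3.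

As drawn, from left to right, this step is a 1,3-dipolar cycloaddition of a nitrile imine to an alkyne.

Before we walk along the path, we need two conventions. For the energies, unless the sentence names something else, read every energy as electronic energy at B3LYP-D3(BJ)/def2-SVP in the gas phase and every barrier as measured from the complex of the two partners. For the bonds, bond orders are Wiberg bond orders in the IAO basis.

Where on the path does the transition state lie? The transition state lies at 16% of the stretch of the path in which the bonds change. Look at the atoms of the two new bonds, C8 with C4 and N5 with C3: the point at 16% of the stretch of the path in which the bonds change has an electronic energy at B3LYP-D3(BJ)/def2-SVP in the gas phase of 4.1 kcal/mol above the complex of the two partners, with 2.37 Å for C8-C4 (bond order 0.19), 2.61 Å for N5-C3 (0.10).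

How high is the climb to that transition state? The computed climb comes out as a 4.1 kcal/mol barrier at B3LYP-D3(BJ)/def2-SVP in the gas phase, in electronic energy, above the complex of the two partners. Beside it, the calculation gives a 6.8 kcal/mol barrier at ωB97M-V/def2-TZVP//B3LYP-D3(BJ)/def2-SVP in the gas phase, in electronic energy, above the complex of the two partners.

How far have the bond changes come at the transition state? Judged by how far the bond changes have come at the transition state, 11% on average (under 40% early, over 60% late), the transition state is early; the per cent of the stretch says where it lies on the way, which is another measure.

Do C8-C4 and N5-C3 change together or one after the other? Along the path C8-C4 changes before N5-C3. In the calculation, C8-C4 has made half of its change by 43% of the stretch of the path in which the bonds change, and N5-C3 has made half of its change by 64% of that stretch. The path has a single stage.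

Now look once again at C8 with C4 and N5 with C3: the point at 74% of the stretch of the path in which the bonds change has an electronic energy at B3LYP-D3(BJ)/def2-SVP in the gas phase of 46.3 kcal/mol below the complex of the two partners, with 1.52 Å for C8-C4 (bond order 1.08), 1.91 Å for N5-C3 (0.77). At 74% of that stretch the path is not yet at its end: the energy there lies 58.6 kcal/mol above the minimum at the product end of the path. For the whole step the calculation gives a -104.9 kcal/mol reaction energy at B3LYP-D3(BJ)/def2-SVP in the gas phase, in electronic energy, between the minima at the two ends of the path.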